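A: Start with what the forecaster could see. It had the drawn structures, the list of bonds that change, and the method. It had no energy, no length and no bond order from the calculation.

B: And the structures themselves?

A: The reactant is `C=C([N:4]=[O:6])[C:7](=C)[CH2:1][OH:3]`. A nitroso group sits on one inner carbon of a diene, and a hydroxymethyl group sits on the neighbouring inner carbon, C7. The products are `[O:3]=[CH2:1]` and the three-membered ring `C=C1[N:4]([OH:6])[C:7]1=C`.

B: Walk me round the reacting atoms.

A: H3, O3, C1, C7, N4 and O6, a ring of six atoms. O3-H3 breaks and O6-H3 forms, so the hydrogen changes oxygens. C1-C7 breaks, and C1 leaves with O3. C7-N4 forms, and that closes the small ring.

B: What did the forecaster make of it?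

A: The forecaster reasoned that the electrons freed at C7 would be forced into a small ring carrying two exocyclic methylene groups. It reasoned that such a product should be costly, so the transition state should come late. For the barrier, the forecaster thought the nitroso oxygen would take up the hydrogen readily. It argued that cleaving a carbon-carbon single bond while closing that ring should nevertheless make the climb expensive.

B: And the hydrogen?

A: The forecaster inferred that a late saddle point should leave the old bond to O3 stretched and that the new bond to O6 should be close to its final length.

B: Then geometry before energy. Where does the hydrogen start and end?

A: The calculation gives O3-H3 at 0.97 Å at the reactant end of the path. It also gives O6-H3 at 0.99 Å at the product end of the path.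

B: And at the saddle point, the breaking side?

A: There the calculation gives O3-H3 at 1.34 Å at the transition state. On this length: the forecast of 1.30 Å for O3-H3 is 0.04 Å shorter than the calculated value and counts as a hit.

B: The forming side?

A: The calculation puts O6-H3 at 1.12 Å. On this length: the forecast of 1.15 Å for O6-H3 is 0.03 Å longer than the calculated value and counts as a hit.

B: What moves in the imaginary mode?

A: The saddle point has a single imaginary frequency of 921i cm-1. In that mode, O3-H3 makes up 57% of the stretching of the four forming and breaking bonds in the imaginary mode, and O6-H3 makes up 35% of the stretching of the four forming and breaking bonds in the imaginary mode.

B: The heavy-atom bonds?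

A: The calculation finds C1-C7 at 2.12 Å at the transition state and C7-N4 at 1.88 Å.

B: How far has each bond come? State the convention.

A: For what comes next, charges are IAO charges and bond orders are Wiberg bond orders in the IAO basis, at B3LYP-D3(BJ)/def2-SVP. By that count, O3-H3 has made 69% of its change in bond order at the transition state, and O6-H3 has made 68% of its change in bond order. For the carbon skeleton, C1-C7 has made 63% of its change in bond order. For the ring closure, C7-N4 has made 46% of its change in bond order.

B: And over all four?

A: The calculation says that the four forming and breaking bonds have made 62% of their change in bond order on average. On the position of the saddle point: the blind forecast that the transition state would be late holds: the transition state is late.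

B: Does the path show any break in it?

A: According to the calculation, the path runs in one stage.

B: Now the energies. Under which convention?

A: For the energies, the level is M06-2X/def2-TZVP//B3LYP-D3(BJ)/def2-SVP in the gas phase and the energies are given in electronic energy, unless something else is named; a barrier is counted from the minimum at the reactant end of the path. From end to end the calculation gives a 38.3 kcal/mol reaction energy in electronic energy between the minima at the two ends of the path at M06-2X/def2-TZVP//B3LYP-D3(BJ)/def2-SVP in the gas phase.

B: How high is the climb?

A: The calculation gives a barrier of 83.2 kcal/mol in electronic energy above the minimum at the reactant end of the path at M06-2X/def2-TZVP//B3LYP-D3(BJ)/def2-SVP in the gas phase. On the barrier: the blind forecast of 45.0 kcal/mol for the barrier in electronic energy above the minimum at the reactant end of the path at M06-2X/def2-TZVP//B3LYP-D3(BJ)/def2-SVP in the gas phase lies 38.2 kcal/mol under the calculated value.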